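Start with the groups on the reacting atoms in the reaction as drawn, `O=[N+]([O-])c1cccc([C:3](=[O:6])[SiH3:9])c1>>O=[N+]([O-])c1cccc([C:3][O:6][SiH3:9])c1`. C3 is a carbonyl carbon: it is double-bonded to O6, bonded to Si9, the silicon of an unsubstituted silyl group, and attached to a benzene ring that has a nitro group meta to that attachment. As drawn, from left to right, this step is a 1,2-shift of silicon from carbon to oxygen in an acylsilane.

One molecule stands on each side, and the two are isomers. The left-hand molecule, `[O:6]=[C:3]([SiH3:9])c1cccc([N+](=O)[O-])c1`, is the acylsilane. Its formal charges are a plus on nitrogen and a minus on one oxygen of the nitro group, with none on C3, O6 or Si9. The right-hand molecule, `O=[N+]([O-])c1cccc([C:3][O:6][SiH3:9])c1`, is a silyloxy-substituted aryl carbene. The new bond is Si9-O6, and Si9-C3 is lost. C3-O6 drops to a single bond. O6 is a terminal carbonyl oxygen on the left; on the right it is a two-coordinate oxygen bridging C3 and Si9. Counting the double bond as two, C3 has a valence of four on the left. On the right it is drawn with two bonds, no hydrogen and no formal charge, and that makes it the carbene centre.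

Energies, geometries and harmonic frequencies alike come from B3LYP-D3(BJ)/def2-SVP, gas phase; in this class one molecule becomes another; the two reaction energies told here are taken between the reactant and the product, each at its lowest located minimum, as the product side's energy less the reactant side's. This step's reaction energy is 33.1 kcal/mol in electronic energy and 32.8 kcal/mol with zero-point energy: a correction of -0.3 kcal/mol. Zero-point energy is what vibrations hold even at absolute zero; the number of molecules stays the same, so no free motion is traded for vibration: the correction comes from vibrations that have grown stiffer or softer. Over all 14,077 computed steps in which one molecule becomes another, whatever their class, none larger than 26 non-hydrogen atoms, the median correction is 0.0 kcal/mol, four in five from -0.9 kcal/mol to +1.8 kcal/mol; so a step of no known class is estimated by its electronic reaction energy unchanged, with 1.8 kcal/mol as the margin. For the 105 steps counted in this class alone the correction has a median of -0.7 kcal/mol and spans -0.9 kcal/mol to -0.3 kcal/mol in four cases of five; this step's own correction lies at the upper end of that range. The finer rule puts the reaction energy with zero-point energy of a further step of the class at its electronic reaction energy less 0.7 kcal/mol, margin 0.4 kcal/mol, as far as that range reaches from the median; such a margin covers the correction alone and says nothing of how accurate either reaction energy is. This step by the coarser rule: 33.1 kcal/mol unchanged, against 32.8 kcal/mol from the calculation, a gap of 0.3 kcal/mol, inside that rule's margin of 1.8 kcal/mol. With the class's median instead, 33.1 kcal/mol less 0.7 kcal/mol makes 32.4 kcal/mol, 0.4 kcal/mol away from the computed 32.8 kcal/mol, inside the class's margin of 0.4 kcal/mol; here the coarser rule comes nearer.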